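Notes to self on the cyano shift in the methyl azetidine `C[C@H]1CN[C@H]1C#N`. The forecaster reasoned that the cyano group would hop from the ring carbon to the neighbouring ring nitrogen through a bridged arrangement of three centres. That reading starts from what is drawn in `C[C@H]1C[NH:3][C@H:7]1[C:9]#N>>C[C@H]1C[NH+:3]([C:9]#N)[CH-:7]1`. C7 and N3 are neighbours in the four-membered ring. C7-C9 breaks and N3-C9 forms, so C9 has to sit between the two ring atoms on its way across, and the reacting atoms make a ring of three. The product `C[C@@H]1[CH-:7][NH+:3]([C:9]#N)C1` is drawn with a positive formal charge on N3, which now bears the cyano group, and a negative formal charge on C7. The reactant is drawn with no formal charges at all.

From there the forecaster thought about the product. It reasoned that a carbanion beside a positively charged nitrogen in the small ring would have few ways to spread its lone pair. The forecaster argued that the methyl group next door should give no help. It reasoned that the cyano group could have steadied the carbanion if it had stayed on the carbon. The forecaster concluded that the product should lie high above the uncharged amine, so the transition state was expected to come late and to look like the ylide. The migrating carbon was expected to be pushed toward the nitrogen. The forecaster pictured a stretched carbon-carbon bond, and it pictured a carbon-nitrogen bond that would already be on the short side. For the barrier, the forecaster reasoned that it would have to exceed the reaction energy plus the price of the three-centre geometry inside the small ring. It thought that a neutral amine nitrogen would offer the migrating group no relief.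

Now the calculation, geometry before energy. C7-C9 is the bond to be given up, and the calculation gives C7-C9 measuring 1.47 Å at the reactant end of the path. The saddle point then shows 1.39 Å for N3-C9 and 1.98 Å for C7-C9 at the transition state. For reference on the new bond, the calculation gives N3-C9 measuring 1.37 Å at the product end of the path. The saddle point carries a single imaginary frequency of 393i cm-1, and in that motion C7-C9 makes up 98% of the stretching of the two forming and breaking bonds in the imaginary mode.

A word on bookkeeping for bonding and charge: the bond orders are of Wiberg's kind, in the IAO basis and the charges are IAO charges, at B3LYP-D3(BJ)/def2-SVP. The calculation gives a bond order of 0.97 for N3-C9 at the transition state and a bond order of 0.34 for C7-C9. Counted as progress, N3-C9 stands at 89% of its change in bond order, while C7-C9 stands at 68% of its change in bond order. As for the sequence, along the path C7-C9 lags behind N3-C9, and along the path the bonds change in one stage. The formal charges in the drawing raise the question of where charge sits. For the carbon the calculation gives C7 with a charge of -0.03 e at the reactant end of the path and then C7 with a charge of -0.30 e at the transition state. For the nitrogen it gives N3 with a charge of -0.40 e at the reactant end of the path and then N3 with a charge of -0.14 e at the transition state.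

Energies next, with the convention for these notes: the level is ωB97M-V/def2-TZVP//B3LYP-D3(BJ)/def2-SVP in the gas phase and the energies are given in electronic energy, unless something else is named; a barrier is counted from the minimum at the reactant end of the path. The calculation gives a reaction energy of 78.2 kcal/mol in electronic energy between the minima at the two ends of the path at ωB97M-V/def2-TZVP//B3LYP-D3(BJ)/def2-SVP in the gas phase. How high is the climb to the saddle point? According to the calculation, on this one geometry the barrier in electronic energy above the minimum at the reactant end of the path in the gas phase comes to 88.1 kcal/mol at B3LYP-D3(BJ)/def2-SVP, 89.2 kcal/mol at M06-2X/def2-TZVP and 89.7 kcal/mol at ωB97M-V/def2-TZVP.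

Verdicts, item by item. On the new bond: the blind forecast of 1.75 Å for N3-C9 at the transition state came out 0.36 Å too long. On the bond being given up: the forecast of 2.05 Å for C7-C9 came out 0.07 Å too long, which counts as a hit. On the position along the path: the blind forecast that the transition state would be late holds: this is a late transition state. On the height: the blind forecast of 62.0 kcal/mol for the barrier in electronic energy above the minimum at the reactant end of the path at ωB97M-V/def2-TZVP//B3LYP-D3(BJ)/def2-SVP in the gas phase came out 27.7 kcal/mol too low.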